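`COC[CH2:4][CH2:7][Se@@:3](C)=[O:1]`

Note to self: the ring of atoms in which the bonds change has five members at the saddle point, and it runs Se3, O1, H4, C4, C7 and back to Se3. The reaction as drawn: `COC[CH2:4][CH2:7][Se@@:3](C)=[O:1]>>COC[CH:4]=[CH2:7].C[Se:3][OH:1]`. The step drawn here, read from left to right, is a selenoxide syn elimination.

Reactant first. `COC[CH2:4][CH2:7][Se@@:3](C)=[O:1]` is a single molecule, an open chain. Reading from the left end: a methyl group on an ether oxygen, then an unlabelled methylene carbon, then C4, then C7, then Se3. The selenium carries three groups as drawn: C7, a methyl group and, by a double bond, O1. The drawing also fixes the configuration at Se3. C4 is a methylene carbon with H4 as one of its two hydrogens, and its other neighbours are C7 and the methoxymethyl group. C7 bears two hydrogens and is bonded to C4 and Se3.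

Now the changes, bond by bond. H4-C4 breaks. H4-O1 forms, so the hydrogen that C4 held now stands on the oxygen of the selenium. C7-Se3 breaks, and that cuts the selenium off from the carbon chain. C4-C7 rises to a double bond. Se3-O1 drops to a single bond. The methoxymethyl group, the methyl group on Se3 and the two hydrogens on C7 keep their bonds as drawn.

One molecule gives two. What is new in `[CH2:7]=[CH:4]COC` is its terminal double bond, with C7 now a methylene end and C4 bearing one hydrogen and the methoxymethyl group. In `C[Se:3][OH:1]`, Se3 bears its methyl group and O1, and O1 bears the former H4.

Both barriers count from the reactant at its lowest located minimum, at B3LYP-D3(BJ)/def2-SVP in the gas phase, with geometries and harmonic frequencies of that level; in this class one molecule passes through the saddle point. Zero-point energy is what a molecule's vibrations keep at absolute zero; a barrier takes in its change from starting point to saddle point. This reaction's barrier: 20.7 kcal/mol in electronic energy, 16.8 kcal/mol with zero-point energy; the correction is -3.9 kcal/mol. Four in five of 69 counted reactions of the class show a correction from -3.9 kcal/mol to -3.3 kcal/mol, median -3.6 kcal/mol. For a further reaction of the class: its electronic barrier less 3.6 kcal/mol, margin 0.3 kcal/mol: enough in at least four of five counted reactions. Here: 20.7 kcal/mol less 3.6 kcal/mol leaves 17.1 kcal/mol, against 16.8 kcal/mol computed: 0.3 kcal/mol apart, inside the margin.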